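How high is the barrier of this step, and what does its transition state look like?

Take it in the order a forecaster met it. The forecaster could see the structures, the bonds that change, the level, the medium and the question asked, and it could see no number of the calculation. You are in the same seat. Here is the step as drawn: `CS[C:3](=[S:9])[O:8][C@H:4](C(F)(F)F)[CH2:1]C#N>>CS[C:3]([SH:9])=[O:8].N#C/[CH:1]=[CH:4]/C(F)(F)F`.

As drawn, from left to right, this step is a Chugaev elimination.

Read the left side atom by atom. C3 carries a sulfur with a methyl group, a double bond to S9 and a single bond to O8. O8 is joined to C4, which bears the trifluoromethyl group. C4 is joined to C1, which bears the cyano group and H1. On the right stand two molecules: one has the former H1 on S9 and a double bond from C3 to O8, and the other is an alkene between C1 and C4. As drawn, H1-S9 forms. H1-C1 and C4-O8 break. C1-C4 rises to a double bond, O8-C3 rises to a double bond, and C3-S9 drops to a single bond. The reacting atoms S9, C3, O8, C4, C1 and H1 form a ring of six atoms at the transition state.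

The forecaster reasoned that a strong carbon-hydrogen bond and a carbon-oxygen bond would both have to loosen for any gain from the new bonds. It reasoned that the cyano group on C1 should make H1 acidic and lower the barrier. It expected the trifluoromethyl group on C4 to work the other way and make C4-O8 resist stretching. The forecaster concluded that the net barrier should sit between these two pulls. It expected a fairly short distance for H1-S9 and a stretched C4-O8 at the transition state. The transition state should be neither clearly early nor clearly late, and the forecaster judged it central.

Now the calculation, and the height of the climb. Unless the sentence names something else, read every energy as electronic energy at M06-2X/def2-TZVP on geometries from B3LYP-D3(BJ)/def2-SVP in the gas phase and every barrier as measured from the reactant at its lowest located minimum. Level after level on the same structures (the saddle point and the minima on both sides, from B3LYP-D3(BJ)/def2-SVP), the barrier in electronic energy above the reactant at its lowest located minimum in the gas phase reads 40.3 kcal/mol at B3LYP-D3(BJ)/def2-SVP, 41.0 kcal/mol at B3LYP/6-31G(d), 41.8 kcal/mol at B3LYP-D3(BJ)/6-31G(d), 38.8 kcal/mol at B3LYP-D3(BJ)/def2-TZVP and 46.8 kcal/mol at M06-2X/def2-TZVP. The blind forecast of 37.0 kcal/mol for the barrier in electronic energy above the reactant at its lowest located minimum at M06-2X/def2-TZVP//B3LYP-D3(BJ)/def2-SVP in the gas phase turned out 9.8 kcal/mol too low. For the whole step the calculation has a 13.2 kcal/mol reaction energy in electronic energy between the separate, relaxed molecules of the two sides at M06-2X/def2-TZVP//B3LYP-D3(BJ)/def2-SVP in the gas phase.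

Next, the shape of the path. The path runs in one stage, and the saddle point carries a single imaginary frequency of 1245i cm-1. Of the stretching of the three forming and breaking bonds in the imaginary mode, H1-C1 makes up 54%, and of the stretching of the three forming and breaking bonds in the imaginary mode, H1-S9 makes up 44%. Of the stretching of the three forming and breaking bonds in the imaginary mode, C4-O8 makes up 1%.

Go to the bonds one at a time. The carbon-hydrogen bond sets out with H1-C1 at 1.10 Å at the reactant end of the path, and the saddle point has H1-C1 at 1.39 Å at the transition state. On the sulfur side the path closes with H1-S9 at 1.35 Å at the product end of the path, and the optimised saddle point shows H1-S9 at 1.63 Å at the transition state. The forecast of 1.62 Å for H1-S9 turned out 0.01 Å too short, which counts as a hit. The oxygen side sets out with C4-O8 at 1.42 Å at the reactant end of the path, and the saddle point has C4-O8 at 1.86 Å at the transition state. For the carbon-oxygen bond, the forecast of 1.95 Å for C4-O8 turned out 0.09 Å too long, which counts as a hit.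

Bond orders come next. By bond order is meant the Wiberg bond order in the IAO basis, by charge the IAO charge, at B3LYP-D3(BJ)/def2-SVP. At the saddle point the three drawn bonds show a bond order of 0.49 for H1-S9 at the transition state, a bond order of 0.41 for H1-C1 and a bond order of 0.45 for C4-O8. The ring bonds around them show a bond order of 1.27 for C1-C4, a bond order of 1.43 for O8-C3 and a bond order of 1.30 for C3-S9. Counted as progress, the three forming and breaking bonds have made 52% of their change in bond order on average, and the structure has a synchronicity of 0.98 at the transition state. As for the look of the saddle point, the blind forecast that the transition state would be central holds: this is a central transition state.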